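`CC(C)(C)O/[C:9]([CH:1]=[CH2:10])=[CH:7]/[CH:5]=[CH:2]\[CH3:11]>>CC(C)(C)O[C:9](=[CH:1]/[CH3:10])/[CH:7]=[CH:5]\[CH:2]=[CH2:11]`

`O=[N+]([O-])c1cccc(/[C:9]([CH:1]=[CH2:10])=[CH:7]/[CH:5]=[CH:2]\[CH3:11])c1>>O=[N+]([O-])c1cccc([C:9](=[CH:1]/[CH3:10])/[CH:7]=[CH:5]\[CH:2]=[CH2:11])c1`

Each of the two reactions drawn here, read from left to right, is a [1,7]-sigmatropic hydrogen shift.

What stays the same in both reactions is an open chain of seven carbons, running C10, C1, C9, C7, C5, C2 and C11, with three double bonds in each reactant as drawn. C10 is a methylene end of this chain and C11 a methyl end. In the tert-butoxy member and the 3-nitrophenyl member alike, the H11-C11 bond breaks and the H11-C10 bond forms, so H11 passes from one end of the chain to the other. The double bonds shift along the chain in the same step: C1-C10, C7-C9 and C2-C5 each drop to a single bond, while C9-C1, C5-C7 and C11-C2 each rise to a double bond.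

The one group that is changed stands on C9. In the tert-butoxy member, C9 carries an oxygen that bears a tertiary butyl group. In the 3-nitrophenyl member, C9 is joined directly to one carbon of a benzene ring, and that ring has a nitro group at its meta position. C9 is neither of the two carbons that exchange H11: it lies two bonds from C10 and four bonds from C11, and it is an atom of two bonds that change, C7-C9 and C9-C1. The changed group itself takes no part in the drawn bond changes. Each product is again an open-chain triene that keeps its group on C9, with the methyl end now at C10 and a methylene end at C11.

For either member a barrier is the height above the reactant at its lowest located minimum; all barriers here are electronic energies from one level, B3LYP-D3(BJ)/def2-SVP; which barrier is the lower is said only for gaps over 1.0 kcal/mol; the geometries come from the gas phase for both media.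

The tert-butoxy member's barrier stands at 22.9 kcal/mol and the 3-nitrophenyl member's at 21.6 kcal/mol in the gas phase: the two lie 1.3 kcal/mol apart, and the 3-nitrophenyl member has the lower barrier.

In a conductor-like polarizable continuum model of acetonitrile the barrier is 23.4 kcal/mol for the tert-butoxy member and 22.2 kcal/mol for the 3-nitrophenyl member: the two lie 1.2 kcal/mol apart, and the 3-nitrophenyl member has the lower barrier.

From the gas phase to the conductor-like model of acetonitrile the tert-butoxy member's barrier moves by +0.5 kcal/mol and the 3-nitrophenyl member's by +0.6 kcal/mol; the 3-nitrophenyl member's barrier less the tert-butoxy member's makes a gap of -1.3 kcal/mol before the change and of -1.2 kcal/mol after, a move of 0.1 kcal/mol.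

With 164 pairs of 66 reactions of this class counted, the median size of a barrier's move is 0.5 kcal/mol, that of a gap's move 0.1 kcal/mol; 0.5 kcal/mol or less is the move of eight gaps in ten; where the gap is called in the gas phase, in 102 pairs, the order holds in the conductor-like model of acetonitrile in 95, turns in none and is too close to call in 7; this pair is one of those counted.

If a further pair of this class is in question, the gap in the gas phase stands for the gap in the conductor-like model of acetonitrile, give or take 0.5 kcal/mol in eight cases of ten; against a gap's 0.1 kcal/mol, a barrier's own median move is 0.5 kcal/mol: twice as much or more; these numbers are on the change of medium alone, not on how true the continuum model is.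

Worked on this pair: a move of 0.1 kcal/mol, within the allowance of 0.5 kcal/mol; the 3-nitrophenyl member has the lower barrier in the gas phase and in the conductor-like model of acetonitrile alike: the order holds.

How often such an estimate holds was counted on some computed cases of the class; for further cases it may hold less often.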